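Question: in `C/[N+:9]([CH2-:5])=[CH:7]\[C:8](C)=O.c1cc([C:3]#[CH:6])co1>>C[N:9]1[CH2:5][C:3](c2ccoc2)=[CH:6][C@H:7]1[C:8](C)=O`, which bonds have to be made and broken between the labelled atoms, and what does the calculation give for the barrier of this step? As drawn, from left to right, this step is a 1,3-dipolar cycloaddition of an azomethine ylide to an alkyne. Two bonds have to be made, C7-C6 and C5-C3, and no bond breaks. C6-C3 drops from a triple to a double bond, and N9-C7 from a double to a single bond. In the ylide `[CH2-:5]/[N+:9](C)=[CH:7]/[C:8](C)=O`, N9 has the formal positive charge, a methyl group and a double bond to C7; its remaining neighbour is C5, a methylene end with the formal negative charge. C7 carries one hydrogen and the acetyl group, bonded through its carbonyl carbon C8. The alkyne `[CH:6]#[C:3]c1ccoc1` is terminal: C6 carries one hydrogen, and C3 carries a furan ring, bonded through a ring carbon. In the product `C[C:8](=O)[C@@H:7]1[CH:6]=[C:3](c2ccoc2)[CH2:5][N:9]1C`, the atoms N9, C5, C3, C6 and C7 make up a five-membered ring. N9 has no formal charge there, and neither has C5. C7 is a stereocentre as drawn. Barriers are told in electronic energy, at B3LYP-D3(BJ)/def2-SVP; each barrier stands above the separated molecules; no structure was relaxed in a solvent model: each such model acts on the gas-phase geometries as they are. This step's barrier stands at 3.1 kcal/mol in the gas phase and at 5.6 kcal/mol in a conductor-like polarizable continuum model of acetonitrile, and the shift is +2.5 kcal/mol. Taking the 208 counted steps of the class together, a median shift of +2.6 kcal/mol is found, and a span of +1.9 kcal/mol to +3.3 kcal/mol for eight of ten; this step, itself counted, lies within that span. As for a further step of this class, add 2.6 kcal/mol to the value in the gas phase, and the result estimates that step's barrier in the conductor-like model of acetonitrile, plus or minus 0.7 kcal/mol (so far does the span reach from its median); the margin takes up the spread of the shift: how near a continuum model comes to a real solvent is another matter. On the present step 3.1 kcal/mol plus 2.6 kcal/mol comes out at 5.7 kcal/mol; the calculation in the conductor-like model of acetonitrile gives 5.6 kcal/mol; the gap, 0.1 kcal/mol, lies inside the margin; had nothing been added, 2.5 kcal/mol would lie between the two.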